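Describe the step `C/[N+:2]([O-:4])=[CH:3]/C1CC1.C[C:1](CC#N)=[CH2:5]>>C[N:2]1[O:4][CH2:5][C@@:1](C)(CC#N)[C@@H:3]1C1CC1` along its path, saying where the transition state lies, how high the barrier is and how the two new bonds change relative to one another.

Start with the structures. In `C/[N+:2]([O-:4])=[CH:3]/C1CC1`, N2 carries a methyl group and the formal positive charge, and O4 carries the formal negative charge. C3, joined to N2 by a double bond, carries one hydrogen and a cyclopropyl group. In `C[C:1](CC#N)=[CH2:5]`, C1 carries a methyl group and a cyanomethyl group, and C5, at the other end of the double bond, is a methylene end. As drawn, from left to right, this step is a 1,3-dipolar cycloaddition of a nitrone to an alkene.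

The drawn product is `C[N:2]1[O:4][CH2:5][C@@:1](C)(CC#N)[C@@H:3]1C1CC1`. It holds a five-membered ring in which nitrogen and oxygen are neighbours. There, C1 has four carbon neighbours: its methyl group, its cyanomethyl group, C3 and C5. C3 keeps its hydrogen and its cyclopropyl group, and N2 keeps its methyl group.

Comparing the two sides, two bonds must form, C3-C1 and O4-C5. C3-N2 drops to a single bond, and C1-C5 drops to a single bond. The transition state has the exo shape, with the methyl group on C1 as the reference group.

Bond orders are Wiberg bond orders in the IAO basis. Unless the sentence names something else, read every energy as electronic energy at B3LYP-D3(BJ)/def2-SVP in the gas phase and every barrier as measured from the complex of the two partners.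

The atom pairs to look at are C3 with C1 and O4 with C5. 24% of the way along the stretch of the path in which the bonds change, the electronic energy at B3LYP-D3(BJ)/def2-SVP in the gas phase lies 16.1 kcal/mol above the complex of the two partners; C3-C1 measures 2.60 Å (bond order 0.10), O4-C5 measures 2.31 Å (0.14).

Where does the transition state lie? The transition state lies at 54% of the stretch of the path in which the bonds change.

How high is it? The calculation gives a barrier that comes to 24.1 kcal/mol in electronic energy above the complex of the two partners at B3LYP-D3(BJ)/def2-SVP in the gas phase. Beside it stands a barrier that comes to 27.0 kcal/mol in electronic energy above the complex of the two partners at ωB97M-V/def2-TZVP//B3LYP-D3(BJ)/def2-SVP in the gas phase.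

How far have the forming bonds changed at that point? At the transition state the two forming bonds stand, on average, at 43% of their change in bond order; under 40% counts as early and over 60% as late, so it is central; the per cent of the stretch measures something else, the place on the way.

Do the two new bonds change together or one after the other? Along the path O4-C5 and C3-C1 change together. Along the path the bonds change in one stage. Taking each new bond in turn, C3-C1 has made half of its change by 59% of the stretch of the path in which the bonds change, and O4-C5 has made half of its change by 58% of that stretch.

Look again at C3-C1 and O4-C5. 97% of the way along the stretch of the path in which the bonds change, the electronic energy at B3LYP-D3(BJ)/def2-SVP in the gas phase lies 2.6 kcal/mol below the complex of the two partners; C3-C1 measures 1.72 Å (bond order 0.88), O4-C5 measures 1.52 Å (0.91).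

From the point at 97% of that stretch the energy has 9.4 kcal/mol yet to fall to the minimum at the product end of the path. The step has a -12.0 kcal/mol reaction energy in electronic energy between the minima at the two ends of the path at B3LYP-D3(BJ)/def2-SVP in the gas phase.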